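The bonds to make and break can be read straight off the drawing, `CC[C:3]#[C:7][CH2:8][O:9][S:1]CC>>CC[C:3](=[C:7]=[CH2:8])[S@@:1](CC)=[O:9]`: C3-S1 has to be made and C8-O9 has to be broken. As drawn, from left to right, this step is a [2,3]-sigmatropic rearrangement of a propargylic sulfenate to an allenyl sulfoxide. Start at the left of the reactant. An ethyl group sits on C3, and C3 is joined to C7 by a triple bond. C7 carries C8, a methylene carbon with two hydrogens, and C8 is bound to O9. O9 is bound to S1, and S1 carries the other ethyl group. The reacting atoms therefore lie in one open chain, C3, C7, C8, O9, S1, with an ethyl group at each end of it. Sulfur has two bonds in this molecule, one to oxygen and one to the ethyl group, and C3 and S1 are the two ends of the chain that have to be joined. C7 bears no group of its own, just its two neighbours in the chain. Neither ethyl group takes part, and every bond inside them stays as drawn. At the saddle point the reacting atoms C3, C7, C8, O9 and S1 form a ring of five atoms. In the product, C3-S1 is the new bond and C8-O9 is lost. C3-C7, a triple bond in the reactant, is drawn as a double bond, and C7-C8 rises to a double bond, which gives an allene with C8 as its methylene end. O9-S1 rises to a double bond, and O9 now bears sulfur alone. S1 bears O9, its ethyl group and C3, and it is drawn as a stereocentre. In this class one molecule passes through the saddle point; level, geometries and harmonic frequencies: B3LYP-D3(BJ)/def2-SVP, gas phase; both barriers count from the reactant at its lowest located minimum. The energy that vibrations keep at absolute zero, the zero-point energy, differs between starting point and saddle point: that difference is added. The barrier goes from 22.8 kcal/mol in electronic energy to 21.0 kcal/mol with zero-point energy: by -1.8 kcal/mol. 66 reactions counted for the class: a median correction of -1.5 kcal/mol, four in five between -1.8 kcal/mol and -1.3 kcal/mol. What to try on a further reaction of the class: take off 1.5 kcal/mol, allow a margin of 0.3 kcal/mol; at least four cases in five stayed inside that. What the median correction gives here, 21.3 kcal/mol, misses the computed 21.0 kcal/mol by 0.3 kcal/mol: inside the margin.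

How often such an estimate holds was counted on some computed cases of the class; for further cases it may hold less often.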